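What sits on the reacting atoms of the reactant, `COc1cccc([C:4](=[S:1])[O:2][c:3]2ccccc2)c1`? C3 is a ring carbon of an unsubstituted phenyl group, and the two ring carbons beside it carry hydrogen. Its one bond outside that ring runs to O2. On its other side, O2 is joined to C4, a carbon that carries S1 through a double bond. The third partner of C4 is a benzene ring with a methoxy group meta to C4.

What stands on the other side of the arrow? The product is `COc1cccc([C:4]([S:1][c:3]2ccccc2)=[O:2])c1`, an isomer of the reactant, and both molecules are neutral, with no formal charge on any atom.

As drawn, from left to right, this step is a 1,3 shift of an aryl group from oxygen to sulfur in O-aryl thiono compounds.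

Which bond is new on the product side? C3-S1 forms. S1, which has C4 as its one partner in the reactant, is a divalent sulfur in the product, bonded to the phenyl carbon C3 and to C4.

Which bond is gone? C3-O2 breaks. O2, a divalent oxygen between two carbons in the reactant, ends up bonded to C4 alone.

What happens between C4 and its two heteroatoms? C4-S1 drops to a single bond, and O2-C4 rises to a double bond. C4 is a carbonyl carbon on the product side, with O2 as its carbonyl oxygen, S1 as the link to the phenyl group, and the methoxy-bearing ring as its third partner.

The two levels differ in how the energy is computed, not in the structures: the geometries are those of B3LYP-D3(BJ)/def2-SVP; by reaction energy is meant the difference between the reactant and the product, each at its lowest located minimum; electronic energies in the gas phase are used throughout.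

This step's reaction energy reads -9.4 kcal/mol at B3LYP-D3(BJ)/def2-SVP and -12.0 kcal/mol at B3LYP-D3(BJ)/def2-TZVP: the reaction energy shifts by -2.6 kcal/mol.

Among the 253 steps counted for this class, the shift has a median of -2.4 kcal/mol, eight of ten from -2.9 kcal/mol to -2.2 kcal/mol; this step, one of those counted, lies inside that span.

For a further step of this class, the reaction energy at B3LYP-D3(BJ)/def2-TZVP is estimated as the one at B3LYP-D3(BJ)/def2-SVP less 2.4 kcal/mol, usually to within 0.5 kcal/mol, that span's farthest reach from its median; the margin is on the shift between the two levels alone, not on how accurate either level is.

For this step the rule yields -9.4 kcal/mol less 2.4 kcal/mol, that is -11.8 kcal/mol; at B3LYP-D3(BJ)/def2-TZVP the calculation gives -12.0 kcal/mol, a gap of 0.2 kcal/mol, inside the margin; taken over unchanged, the value at B3LYP-D3(BJ)/def2-SVP would lie 2.6 kcal/mol from the one at B3LYP-D3(BJ)/def2-TZVP.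

How often such an estimate holds was counted on some computed cases of the class; for further cases it may hold less often.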